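`C/[CH:8]=[CH:1]/[CH:4]=[CH:9]/Cl.Fc1cccc(C[CH:7]=[O:3])c1`

C8-C7 and C9-O3 are the two bonds that have to be made in `C/[CH:8]=[CH:1]/[CH:4]=[CH:9]/Cl.Fc1cccc(C[CH:7]=[O:3])c1>>C[C@H:8]1[CH:1]=[CH:4][C@@H:9](Cl)[O:3][C@@H:7]1Cc1cccc(F)c1`. No bond is lost outright. C7-O3 drops to a single bond, C8-C1 and C4-C9 each drop to a single bond, and C1-C4 rises to a double bond. C8 carries the methyl group, C9 carries the chlorine, and C7 carries the methylene group that links it to the fluorinated benzene ring. Read round the product, O3, C7, C8, C1, C4 and C9 make a ring of six atoms.

The step drawn here, read from left to right, is a hetero-Diels-Alder reaction of a diene with a heterodienophile.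

At which level was the saddle point of this step located? The saddle point and the minima on both sides were optimised at B3LYP-D3(BJ)/def2-SVP in the gas phase, and every other level here is a single point on those geometries. At the saddle point the reacting atoms form a ring of six atoms, and its shape is exo.

How high is that saddle point, and how far does the number differ from level to level? Unless something else is named, an energy here is an electronic energy at B3LYP-D3(BJ)/def2-SVP in the gas phase and a barrier is counted from the separated molecules.

What does the dispersion term do to this barrier? At B3LYP-D3(BJ)/def2-SVP, in electronic energy, the D3(BJ) dispersion term lowers the barrier, counted from the separated molecules, by 12.7 kcal/mol.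

What does a single point at B3LYP/6-31G(d) do to it? Set against B3LYP-D3(BJ)/def2-SVP, B3LYP/6-31G(d)//B3LYP-D3(BJ)/def2-SVP raises the barrier, counted from the separated molecules, by 12.6 kcal/mol; both barriers are in electronic energy in the gas phase.

And a single point at M06-2X/6-311+G(d,p), with its other functional and other basis set? Set against B3LYP-D3(BJ)/def2-SVP, M06-2X/6-311+G(d,p)//B3LYP-D3(BJ)/def2-SVP raises the barrier, counted from the separated molecules, by 4.4 kcal/mol; both barriers are in electronic energy in the gas phase.

What, then, are the barriers themselves, taken in that order? The calculation starts from a barrier of 18.2 kcal/mol in electronic energy above the separated molecules at B3LYP-D3(BJ)/def2-SVP in the gas phase. Next in line stands a barrier of 30.9 kcal/mol in electronic energy above the separated molecules at B3LYP/def2-SVP//B3LYP-D3(BJ)/def2-SVP in the gas phase. Beside it comes a barrier of 30.8 kcal/mol in electronic energy above the separated molecules at B3LYP/6-31G(d)//B3LYP-D3(BJ)/def2-SVP in the gas phase. The last of the single points yields a barrier of 22.6 kcal/mol in electronic energy above the separated molecules at M06-2X/6-311+G(d,p)//B3LYP-D3(BJ)/def2-SVP in the gas phase.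

One question remains: what energy lies between the two sides of the step at these four levels? The optimisation's own level has a -32.0 kcal/mol reaction energy in electronic energy between the separate, relaxed molecules of the two sides at B3LYP-D3(BJ)/def2-SVP in the gas phase. Next in line stands a -21.8 kcal/mol reaction energy in electronic energy between the separate, relaxed molecules of the two sides at B3LYP/def2-SVP//B3LYP-D3(BJ)/def2-SVP in the gas phase. Beside it comes a -21.8 kcal/mol reaction energy in electronic energy between the separate, relaxed molecules of the two sides at B3LYP/6-31G(d)//B3LYP-D3(BJ)/def2-SVP in the gas phase. The last of the single points yields a -34.2 kcal/mol reaction energy in electronic energy between the separate, relaxed molecules of the two sides at M06-2X/6-311+G(d,p)//B3LYP-D3(BJ)/def2-SVP in the gas phase.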